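Notes on this one, starting from what the forecaster had in hand: the structures, the list of bonds that change, the level and the medium, and no number of the calculation. The reaction as drawn is `C[C@]1(C(F)(F)F)C[C@H:5]2[CH:3]=[N:9][C@@H:4]1[N:1]=[N:2]2>>C[C@]1(C(F)(F)F)C[CH:5]=[CH:3][N:9]=[CH:4]1.[N:2]#[N:1]`.

As drawn, from left to right, this step is a retro-Diels-Alder loss of dinitrogen from the bicyclic adduct of an azine and an alkene.

Reading the drawing: C4 and C5 are the bridgeheads. One bridge is the azo unit, with N1 on C4 and N2 on C5. Another is the imine, with C3 on C5, N9 on C4, and the double bond between C3 and N9. The remaining bridge is the quaternary carbon bearing the methyl and trifluoromethyl groups, bound to C4, plus a methylene group bound to C5. Going across to the right-hand side, C5-N2 and N1-C4 break and the azo unit leaves as dinitrogen. C5-C3 rises to a double bond, C4-N9 rises to a double bond, N1-N2 rises to a triple bond, and N9-C3 drops to a single bond. One ring stays behind, with the methyl and trifluoromethyl groups still on its quaternary carbon.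

The forecaster reasoned that the barrier would be set mainly by how far the two carbon-nitrogen bonds must stretch. It expected a barrier well below that of a stepwise diradical path. The forecaster thought that the lone pair and double bond of N9 could help delocalise the electron density developing at C4. C5 should have less help, with a methylene group beside it and C3 offering just the forming carbon-carbon pi bond. N1-C4 should therefore stretch slightly further than C5-N2, and both bonds were expected to end up heavily stretched at the saddle point. The forecaster expected a strongly exothermic step because a very stable small molecule would leave and the remaining ring would gain conjugation. The forecaster reasoned that such a step should lean toward the reactant, but that the heavy stretching of both bonds should place the saddle point near the middle of the path.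

Now the calculation, with the convention noted once. Barriers are counted from the minimum at the reactant end of the path; unless something else is named they are given in electronic energy, in the gas phase, at ωB97M-V/def2-TZVP//B3LYP-D3(BJ)/def2-SVP.

The calculation locates a structure with a single imaginary frequency of 501i cm-1, and the path runs in one stage. The climb to it is a barrier in electronic energy above the minimum at the reactant end of the path at ωB97M-V/def2-TZVP//B3LYP-D3(BJ)/def2-SVP in the gas phase that comes to 10.3 kcal/mol. The blind forecast of 24.0 kcal/mol for the barrier in electronic energy above the minimum at the reactant end of the path at ωB97M-V/def2-TZVP//B3LYP-D3(BJ)/def2-SVP in the gas phase came out 13.7 kcal/mol too high. For the whole step there is a -35.8 kcal/mol reaction energy in electronic energy between the minima at the two ends of the path at ωB97M-V/def2-TZVP//B3LYP-D3(BJ)/def2-SVP in the gas phase.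

Next, the two breaking bonds, one at a time. The optimised structures have C5-N2 at 1.51 Å at the reactant end of the path and C5-N2 at 1.85 Å at the transition state. The forecast of 2.08 Å for C5-N2 came out 0.23 Å too long. The other bond runs from N1-C4 at 1.51 Å at the reactant end of the path to N1-C4 at 1.80 Å at the transition state. The forecast of 2.16 Å for N1-C4 came out 0.36 Å too long. Side by side, C5-N2 at the transition state, 1.85 Å, is longer than N1-C4, 1.80 Å.

Lengths alone leave out the electrons, so bond orders come next. Bond orders are Wiberg bond orders in the IAO basis and charges are IAO charges, at B3LYP-D3(BJ)/def2-SVP. The two breaking bonds stand at a bond order of 0.57 for C5-N2 at the transition state and a bond order of 0.59 for N1-C4. The azo unit shows a bond order of 2.33 for N2-N1. In the ring that stays behind, the calculation has a bond order of 1.25 for C5-C3, a bond order of 1.28 for C4-N9 and a bond order of 1.58 for N9-C3.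

How far have the breaking bonds come? C5-N2 has covered 39% of the way to its product bond order, and N1-C4 has covered 36% of the way to its product bond order. The two breaking bonds have made 38% of their change in bond order on average. As for the motion over the top, C5-N2 makes up 57% of the stretching of the two breaking bonds in the imaginary mode, and N1-C4 makes up 43% of the stretching of the two breaking bonds in the imaginary mode. At the transition state, C5-N2 and N1-C4 are about equally far along. As to where this structure stands on the path, the blind forecast that the transition state would be central does not hold: this is an early transition state.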